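`Clc1ccccc1[C:4](/[CH:8]=[CH:2]\[CH:6]=[CH2:3])=[O:7]`

The bond that has to be made in this case is C3-O7, between the terminal methylene carbon of the dienone chain and the carbonyl oxygen; nothing is broken outright. The remaining changes are shifts of bond order within the chain. C3-C6 drops to a single bond, and C6-C2 rises to a double bond. C2-C8 drops to a single bond, and C8-C4 rises to a double bond. C4-O7 drops to a single bond. The reactant is `Clc1ccccc1[C:4](/[CH:8]=[CH:2]\[CH:6]=[CH2:3])=[O:7]`, an open chain in which C4 carries both the chlorophenyl ring and O7, and in which C8 and C2 are joined by a double bond drawn with the cis arrangement. The product is `Clc1ccccc1[C:4]1=[CH:8][CH:2]=[CH:6][CH2:3][O:7]1`, a six-membered ring made of one oxygen and five carbons, with the chlorophenyl group still attached at C4. The whole event reads as `Clc1ccccc1[C:4](/[CH:8]=[CH:2]\[CH:6]=[CH2:3])=[O:7]>>Clc1ccccc1[C:4]1=[CH:8][CH:2]=[CH:6][CH2:3][O:7]1`.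

Three questions are open for such a ring closure. How long is the new carbon-oxygen contact at the top of the path, and how much bonding does it carry there? Where along the stretch of bond change does the top lie? And how high is it?

Two conventions are needed beforehand. On the bonding measure, the bond orders are of Wiberg's kind, in the IAO basis. On the energies, unless something else is named, an energy here is an electronic energy at B3LYP-D3(BJ)/def2-SVP in the gas phase, and a barrier is counted from the minimum at the reactant end of the path.

As to the shape of the profile, the path has a single stage. There is accordingly one saddle point to locate, and the thing to look at there is the separation of C3 and O7. In the computed path, 44% into the stretch of the path in which the bonds change, the electronic energy at B3LYP-D3(BJ)/def2-SVP in the gas phase stands at 16.7 kcal/mol above the minimum at the reactant end of the path; C3-O7 is 1.97 Å long (bond order 0.39). On the question of position, judged by how far the bond changes have come, the transition state is early.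

A related question is where the new bond reaches the midpoint of its own change. The analysis of the bond orders shows that C3-O7 is half changed at 52% of the stretch of the path in which the bonds change.

What remains to inspect is the product end of the stretch, where the ring is drawn as closed. The quantities of interest are again the length and order of the carbon-oxygen contact, and the energy that goes with them. There, 97% into the stretch of the path in which the bonds change, the electronic energy at B3LYP-D3(BJ)/def2-SVP in the gas phase stands at 1.4 kcal/mol above the minimum at the reactant end of the path; C3-O7 is 1.50 Å long (bond order 0.88).

The last question is the height of the climb and its dependence on the method used for the energy. The path itself yields a barrier in electronic energy above the minimum at the reactant end of the path at B3LYP-D3(BJ)/def2-SVP in the gas phase that comes to 16.7 kcal/mol. A single-point evaluation on the same geometries returns a barrier in electronic energy above the minimum at the reactant end of the path at ωB97M-V/def2-TZVP//B3LYP-D3(BJ)/def2-SVP in the gas phase that comes to 16.9 kcal/mol.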